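How do the four ways of joining this diene to this dienophile compare in their barriers?

Let us begin with what is drawn. The diene is `COC/[CH:5]=[CH:6]/[CH:7]=[CH2:1]`. Its C5 carries a methoxymethyl group, and its other end, C1, is a bare methylene. The dienophile is `O=C[C:9](Cl)=[CH2:4]`. Its C9 carries a chlorine atom and a formyl group, and its C4 is a bare methylene.

Two bonds form, and the ends can pair in two ways. In the ortho pairing, C1-C4 forms and C5-C9 forms. The two substituted carbons then stand next to each other in the new six-membered ring. In the meta pairing, C1-C9 forms and C5-C4 forms. This places C4 between C5 and C9 in the ring. With either pairing, C7-C6 rises to a double bond. Meanwhile C1-C7 drops to a single bond, C6-C5 drops to a single bond and C9-C4 drops to a single bond.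

Each pairing comes in two forms, named for the formyl group. In the endo form it points towards the diene's two inner carbons, and in the exo form it points away from them. That makes four paths: endo ortho, exo ortho, endo meta and exo meta. The endo ortho path ends at `COC[C@H]1C=CCC[C@@]1(Cl)C=O`, for instance, and the exo meta path at `COC[C@@H]1C=CC[C@@](Cl)(C=O)C1`.

What would one expect from the structures alone? The forecaster reasoned that the formyl group and the chlorine on C9 would make C4 the electron-poor end of the dienophile. It reasoned that the methoxymethyl group on C5 would act as a mild donor and enlarge the donor coefficient at C1. The forecaster expected that joining C1 to C4 would be the better match, and that the ortho paths would lie below the meta paths. The forecaster argued that overlap of the carbonyl with the developing pi system would put endo below exo within each pairing. It expected the split between ortho and meta to be the larger one.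

Unless something else is named, an energy here is an electronic energy at ωB97M-V/def2-TZVP on geometries from B3LYP-D3(BJ)/def2-SVP in the gas phase and a barrier is counted from the separated molecules. On the four barriers, the blind forecast that the barriers would rise in the order the endo ortho path, the exo ortho path, the endo meta path and the exo meta path holds as far as the calculation tells them apart: in rising order of the barrier in electronic energy above the separated molecules at ωB97M-V/def2-TZVP//B3LYP-D3(BJ)/def2-SVP in the gas phase: the endo meta path, 14.8 kcal/mol, and the endo ortho path, 14.9 kcal/mol, and the exo ortho path, 15.2 kcal/mol, about the same; the exo meta path, 17.3 kcal/mol.

Now let us follow each path to its transition state and ask how far the two new bonds have come. The bond orders are of Wiberg's kind, in the IAO basis, at B3LYP-D3(BJ)/def2-SVP.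

Take the endo ortho path. C1-C4 at the transition state of the endo ortho path, 2.01 Å, is shorter than C5-C9, 2.71 Å. C1-C4 stands at 48% of its change in bond order at the transition state of the endo ortho path, while C5-C9 stands at 17% of its change in bond order.

Next comes the exo ortho path, which shows 2.06 Å for C1-C4 and 2.62 Å for C5-C9 at the transition state of the exo ortho path. C1-C4 stands at 46% of its change in bond order, while C5-C9 stands at 19% of its change in bond order. C1-C4 is further along than C5-C9 at the transition state of the exo ortho path.

Turning to the meta pairing, C5-C4 at the transition state of the endo meta path, 2.03 Å, is shorter than C1-C9, 2.57 Å. C5-C4 stands at 47% of its change in bond order at the transition state of the endo meta path, while C1-C9 stands at 21% of its change in bond order.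

The remaining path has its own pair of distances. C1-C9 at the transition state of the exo meta path, 2.69 Å, is longer than C5-C4, 1.99 Å. C5-C4 stands at 50% of its change in bond order at the transition state of the exo meta path, while C1-C9 stands at 19% of its change in bond order. At the transition state of the exo meta path, C5-C4 is further along than C1-C9.

And where on the way do these saddle points stand? The transition state is early in all four paths.

Now back to your question, with the two endo paths side by side. The barrier in electronic energy above the separated molecules at ωB97M-V/def2-TZVP//B3LYP-D3(BJ)/def2-SVP in the gas phase of the endo ortho path and that of the endo meta path lie 0.1 kcal/mol apart, which counts as about the same. The endo meta path and the endo ortho path lie too close to name a winner.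

Bring in the exo ortho path next: the barrier in electronic energy above the separated molecules at ωB97M-V/def2-TZVP//B3LYP-D3(BJ)/def2-SVP in the gas phase of the exo ortho path and that of the endo meta path lie 0.4 kcal/mol apart, which counts as about the same.

For the exo meta path, the barrier in electronic energy above the separated molecules at ωB97M-V/def2-TZVP//B3LYP-D3(BJ)/def2-SVP in the gas phase of the exo meta path lies 2.5 kcal/mol above that of the endo meta path.

Across all four paths, the calculation gives a range of 2.5 kcal/mol between the lowest and the highest value of the barrier in electronic energy above the separated molecules at ωB97M-V/def2-TZVP//B3LYP-D3(BJ)/def2-SVP in the gas phase in the series.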